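Here is my step, `N#Cc1cccc(/[CH:8]=[CH:2]/[CH2:9][B:4]2OCCO2)c1>>N#Cc1cccc([C@@H:8]([CH:2]=[CH2:9])[B:4]2OCCO2)c1`: what happens at the boron atom, and how high is the barrier?

Start with what sits on each reacting atom on the left-hand side. C9 is a methylene carbon, and it carries B4. B4 bears two oxygens, and these oxygens are tied to each other through a two-carbon bridge. That ring has five members: boron, two oxygens and two methylene carbons. C9 is joined by a single bond to C2, and C2 is joined by a double bond to C8. C2 and C8 each carry one hydrogen. C8 also carries the benzene ring, and on that ring a cyano group stands meta to the chain.

Now read the right-hand side the same way. B4 stands on C8, and C8 keeps its hydrogen and its benzene ring. C2 and C9 now make up a vinyl group attached to C8, with C9 as its methylene end. C8 thus holds four different substituents: hydrogen, the cyano-bearing aryl ring, the boron group and the vinyl group, and the product is drawn with that stereocentre defined.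

So the boron group travels from one end of the three-carbon chain to the other, and the double bond changes place with it. The benzene ring, the cyano group and the boron ring appear on both sides as they were. Neither side carries a formal charge, and reactant and product are isomers. Now to the barrier for that shift of boron.

Each number in a solvent rests on single points at the gas-phase geometries, in electronic energy at B3LYP-D3(BJ)/def2-SVP, and is set against the gas phase; the barrier is counted from the minimum at the reactant end of the path; up to 0.5 kcal/mol counts as about the same. The calculation gives a barrier of 41.8 kcal/mol in the gas phase. Acetonitrile leaves the barrier unchanged to the tenth of a kcal/mol in the conductor-like model and raises it by 0.5 kcal/mol in SMD: both count as about the same as in the gas phase. Toluene leaves the barrier unchanged to the tenth of a kcal/mol in the conductor-like model and raises it by 0.5 kcal/mol in SMD: both count as about the same as in the gas phase. Between the two solvents in the conductor-like model the barrier differs by 0.0 kcal/mol, which counts as about the same. Charges are IAO charges. The labelled atoms are the three chain carbons C8, C2 and C9 and the boron atom B4: B4-C8 forms, B4-C9 breaks, C9-C2 rises to a double bond and C2-C8 drops to a single bond. The labelled atoms bear about as much charge, whatever its sign, at the transition state as at the reactant end of the path. In every 100 steps computed alike whose labelled atoms bear about as much charge, signs aside, at the transition state, acetonitrile in the conductor-like model lowers the barrier in 46, raises it in 18 and leaves it about the same in 36: this step belongs to the 36 with about the same barrier; in SMD acetonitrile leaves this step's barrier about the same.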